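The question: how far along its path does the saddle point of this step lie, and where does it stand among the steps of its class? At the reactant end of the path, before any bond has started to change, the step stands as drawn: `CC(=O)c1ccc([C@@H:5]2[CH:6]=[CH:4][CH2:2][S:7]2(=O)=O)cc1>>CC(=O)c1ccc(/[CH:5]=[CH:6]/[CH:4]=[CH2:2])cc1.O=[S:7]=O`. As drawn, from left to right, this step is a cheletropic loss of sulfur dioxide from a 3-sulfolene to a diene.

The reactant `CC(=O)c1ccc([C@@H:5]2[CH:6]=[CH:4][CH2:2][S:7]2(=O)=O)cc1` is one molecule built on a five-membered ring of four carbons and one sulfur. Going round the ring, the atoms are C5, C6, C4, C2 and S7, and the bond from S7 back to C5 closes it. S7 carries two oxygens, each drawn with a double bond, and its other two neighbours are the ring carbons C5 and C2. C6 and C4 share the one carbon-carbon double bond of the ring, and each of them bears one hydrogen. C2 is a methylene carbon between S7 and C4, and it bears two hydrogens and no other group. C5 is the one substituted ring carbon: it bears one hydrogen and a benzene ring, it is a stereocentre as drawn, and its ring neighbours are S7 and C6. The benzene ring holds an acetyl group para to C5. The atoms of that ring and of the acetyl group carry no labels, and none of their bonds changes in this step.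

Two bonds break, C5-S7 and C2-S7, and both of them end at the same sulfur. S7 goes from four bonded neighbours, two carbons and two oxygens, to the two oxygens alone, and it departs as sulfur dioxide, `O=S=O`. The chain of C5, C6, C4 and C2 stays connected, and the changes along it are changes of bond order. C5-C6 rises to a double bond, C4-C2 rises to a double bond, and C6-C4 drops to a single bond. The product `[CH2:2]=[CH:4]/[CH:6]=[CH:5]/c1ccc(C(C)=O)cc1` is an open-chain diene attached directly to the benzene ring through C5. C2 is its terminal methylene, and C5, C6 and C4 bear one hydrogen each. The benzene ring and C4 are drawn trans across C5-C6. One molecule has become two, and the five-membered ring is gone. The two carbons that lose the sulfur are unlike as drawn: C5 bears the benzene ring, and C2 bears only hydrogens.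

Counted from the minimum at the reactant end of the path, the energies are electronic, at B3LYP-D3(BJ)/def2-SVP in the gas phase; how far a bond has come is measured by the share made of its change in Wiberg bond order from end to end of the path. The step has a barrier of 15.6 kcal/mol and a reaction energy of -2.3 kcal/mol. The saddle point in numbers: C5-S7 2.42 Å (bond order 0.28) and C2-S7 2.21 Å (bond order 0.41). 54%: so far, on the mean, the two breaking bonds have come at the saddle point; over 408 steps of the class, computed alike, the median is 54%, and the middle eight tenths run from 50% to 58%: this step lies inside that span. Cut in two at their median reaction energy, +1.1 kcal/mol, these steps stand so: the half with the lower reaction energies has its saddle points at a median of 54%, the other half at 55%: within a point of each other: in this class the two halves do not part; this step is of the half with the lower reaction energies. Beside two other classes computed alike, from the most downhill on, each with its median reaction energy and the median of how far the bonds have come at its saddle points: a Curtius rearrangement, 165 steps: -47.7 kcal/mol, 35%; a 6 pi electrocyclic ring closure, 174 steps: -22.7 kcal/mol, 40%; this step's class, 408 steps: +1.1 kcal/mol, 54%. A next step of this step's class has 4 points to allow for around the class's median: eight of ten or more of its steps keep within that. With the geometries unchanged, a better level, ωB97M-V/def2-TZVP, gives this step a barrier of 29.4 kcal/mol. For steps of this kind ωB97M-V/def2-TZVP puts the reaction energy about 13 kcal/mol higher than B3LYP-D3(BJ)/def2-SVP does, which would make it about +11 kcal/mol for this step. In electronic energy the step is therefore uphill, not downhill. At ωB97M-V/def2-TZVP the median reaction energy for this step's class would be about +14 kcal/mol in place of +1.1 kcal/mol. At ωB97M-V/def2-TZVP the median reaction energy for the Curtius rearrangement would be about -56 kcal/mol in place of -47.7 kcal/mol.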